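`CC(C)([N+](=O)[O-])[C:8]#[CH:4].C[S:2][OH:6]>>CC(C)([N+](=O)[O-])/[CH:8]=[CH:4]/[S@@:2](C)=[O:6]` and `CC(C)(c1cccc(Cl)c1)[C:8]#[CH:4].C[S:2][OH:6]>>CC(C)(c1cccc(Cl)c1)/[CH:8]=[CH:4]/[S@:2](C)=[O:6]`.

The pair shown is made of two reactions of a single class: each time, from left to right as drawn, a syn addition of a sulfenic acid to an alkyne over five centres, giving the vinyl sulfoxide.

Both reactions share one partner and one reacting unit. The partner is the sulfenic acid, in which a methyl group is bonded to S2, S2 to O6 and O6 to H6. The reacting unit of the other partner is a terminal alkyne: C4 is its end carbon and bears a hydrogen, and C8 is its inner carbon, joined to a carbon that carries two methyl groups. The left-hand side of each reaction holds these two separate molecules, the alkyne and the sulfenic acid; the right-hand side holds one molecule, the vinyl sulfoxide. The right-hand side has two bonds that the left-hand side lacks, C8-H6 and C4-S2. The O6-H6 bond is gone. C8-C4 is a triple bond on the left and a double bond on the right, and the sulfur-oxygen bond is drawn single on the left and double on the right. The changed group is the fourth substituent of the carbon with the two methyl groups: a nitro group, bonded through its nitrogen, in the nitro member, and a 3-chlorophenyl group, bonded through a ring carbon, in the 3-chlorophenyl member. On each side, that one carbon separates the group from C8, and two carbons separate it from C4.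

Lower means further towards the negative; at 1.0 kcal/mol or less apart, two reaction energies are too close to call; what is compared throughout is the electronic reaction energy in the gas phase; the structures of reactants and products were optimised once, at B3LYP-D3(BJ)/def2-SVP, and both levels use them; one definition serves both members: right-hand side less left-hand side, taken between the separate, relaxed molecules of the two sides. The nitro member has a reaction energy of -22.3 kcal/mol at B3LYP/def2-SVP, the 3-chlorophenyl member one of -19.6 kcal/mol, so that the nitro member lies 2.7 kcal/mol lower. Taken at B3LYP-D3(BJ)/def2-SVP, the reaction energy is -28.5 kcal/mol in the nitro member's case and -26.5 kcal/mol in the 3-chlorophenyl member's; the two differ by 2.0 kcal/mol, with the nitro member the lower. The 3-chlorophenyl member's reaction energy less the nitro member's equals the energy of an exchange on paper, in which the 3-chlorophenyl member's reaction runs forwards and the nitro member's backwards. From B3LYP/def2-SVP to B3LYP-D3(BJ)/def2-SVP, -6.2 kcal/mol is the shift of the nitro member's reaction energy and -6.9 kcal/mol that of the 3-chlorophenyl member's; with its sign, the difference is +2.7 kcal/mol before and +2.0 kcal/mol after the change, 0.7 kcal/mol apart. For 279 counted pairs from 200 reactions of the class, a pair's difference changes by a median of 0.4 kcal/mol, against 6.6 kcal/mol for a reaction energy alone, both as sizes; in eight pairs out of ten the change is 0.9 kcal/mol or less; a lower member is named at B3LYP/def2-SVP in 184 pairs; at B3LYP-D3(BJ)/def2-SVP that member stays lower in 170, gives way in none, and the call is too close in 14; this pair was itself counted for the class. On a further pair from this class, take the difference at B3LYP-D3(BJ)/def2-SVP to be its value at B3LYP/def2-SVP: within 0.9 kcal/mol of that value eight times out of ten; the ranking is kept in 170 of 184 ranked pairs; a difference changes by 0.4 kcal/mol in the median, a reaction energy on its own shifts by 6.6 kcal/mol: at least twice as much; whether either level is right in itself, these counts do not say. This pair: a change of 0.7 kcal/mol in the difference, within the 0.9 kcal/mol that covers eight pairs in ten; the nitro member stays the lower member, at B3LYP/def2-SVP and at B3LYP-D3(BJ)/def2-SVP.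

How often such an estimate holds was counted on some computed cases of the class; for further cases it may hold less often.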